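The bonds to be made and broken are read off the reaction `c1ccc([C:7]2=[CH:6][CH2:8][CH2:9]2)nc1>>c1ccc([C:7]([CH:6]=[CH2:8])=[CH2:9])nc1`. C9-C8 breaks, C9-C7 rises to a double bond, C6-C8 rises to a double bond, and C7-C6 drops to a single bond. No bond forms between atoms that are unbonded in the reactant: apart from the one break, each change is a change of order between neighbours. The reactant is a cyclobutene whose ring runs from C7 through C6, C8 and C9 and back to C7. Its one ring double bond joins C7 and C6. C6 carries one hydrogen, C8 and C9 are methylene carbons with two hydrogens each, and C7 carries a six-membered ring with one nitrogen, attached through the ring carbon next to the nitrogen. Cutting the ring between C9 and C8 leaves an open chain of the same four carbons, in the sequence C9, C7, C6, C8. Read along that chain, the product is a butadiene: C9 and C8 are its methylene ends, C7 and C6 are its inner carbons, and a single bond joins the two double bonds. The six-membered ring stands on C7, an inner carbon of the diene. That ring keeps its atoms and its drawn bonds, and its nitrogen is bonded to none of the labelled carbons. Every hydrogen stays on the carbon that holds it in the reactant, so the step is an isomerisation: the formula is unchanged, the reactant has two rings and the product one, and the count of double bonds outside the six-membered ring goes from one to two.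

No structure was relaxed in a solvent: each number there rests on single points at the gas-phase geometries and is set against the gas phase; energies are electronic, at B3LYP-D3(BJ)/def2-SVP, the barrier counted from the minimum at the reactant end of the path; 0.5 kcal/mol or less counts as about the same. The calculation finds a barrier of 35.2 kcal/mol in the gas phase. The conductor-like model lowers the barrier by 0.1 kcal/mol in acetonitrile and lowers it by 0.1 kcal/mol in toluene: both count as about the same as in the gas phase. SMD raises the barrier by 0.9 kcal/mol in acetonitrile and raises it by 1.0 kcal/mol in toluene. Between the conductor-like model and SMD the barrier differs most for toluene: by 1.1 kcal/mol, SMD's being the higher. By charge is meant the IAO charge. The labelled atoms are the cyclobutene ring carbons C6, C7, C8 and C9 as drawn, and the bonds changing at them are C9-C8, which breaks, C9-C7 and C6-C8, which each rise to a double bond, and C7-C6, which drops to a single bond. At the transition state the labelled atoms bear about as much charge, signs aside, as at the reactant end of the path: within 0.10 e. Of every 100 of the 8,461 steps computed alike whose labelled atoms bear about as much charge, signs aside, at the transition state, within 0.10 e, acetonitrile in the conductor-like model lowers the barrier in 54, leaves it about the same in 33 and raises it in 13: this step is one of the 33 with about the same barrier; in SMD acetonitrile raises this step's barrier.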